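Here is what we have on the board: `CC(C)C[C:2](=O)[O:9]/[C:7](C)=[N:3]/C>>CC(C)C[C:2](=O)[N:3](C)[C:7](C)=[O:9]`. C2 carries an isobutyl chain and a carbonyl oxygen, and it is tied to O9. O9 sits on C7, which also bears a methyl group and a double bond to N3. N3 bears a methyl group of its own.

Across the arrow, N3-C2 forms and O9-C2 breaks, so the acyl group moves from O9 to N3. C7-O9 rises to a double bond and C7-N3 drops to a single bond. As drawn, from left to right, this step is a Mumm rearrangement.

What should we make of this from the structures alone? The forecaster pictured N3 attacking C2 while O9 is expelled, through a ring of C2, O9, C7 and N3. The forecaster expected that array to be nearly coplanar, and it reasoned that this would be costly. It expected the lone pair on N3 to reach C2 from a poor angle. The forecaster judged the isobutyl chain and both methyl groups to be mostly spectators. The forecaster concluded with a firm value for the barrier. For the overall change, the forecaster argued that two carbon-oxygen double bonds sharing a nitrogen should be more stable than one carbon-oxygen double bond plus one carbon-nitrogen double bond. It expected the step to be clearly downhill.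

So how tall is the saddle point? Before any energy goes on the board, we agree that what follows is electronic energy at ωB97M-V/def2-TZVP on geometries from B3LYP-D3(BJ)/def2-SVP in the gas phase wherever nothing else is named, with each barrier counted from the reactant at its lowest located minimum. We take the bare electronic energy to begin with, and the calculation gives a 20.3 kcal/mol barrier in electronic energy above the reactant at its lowest located minimum at ωB97M-V/def2-TZVP//B3LYP-D3(BJ)/def2-SVP in the gas phase. The blind forecast of 30.0 kcal/mol for the barrier in electronic energy above the reactant at its lowest located minimum at ωB97M-V/def2-TZVP//B3LYP-D3(BJ)/def2-SVP in the gas phase was 9.7 kcal/mol too high.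

Now we walk through the other kinds of energy for this same saddle point. Zero-point energy is the energy of vibration that every molecule keeps even at absolute zero. Once we include that term, we have a 19.3 kcal/mol barrier in electronic energy with zero-point energy above the reactant at its lowest located minimum at ωB97M-V/def2-TZVP//B3LYP-D3(BJ)/def2-SVP in the gas phase. Passing to enthalpy, we write down a 19.1 kcal/mol barrier in enthalpy above the reactant at its lowest located minimum at ωB97M-V/def2-TZVP//B3LYP-D3(BJ)/def2-SVP in the gas phase. Going from electronic energy to enthalpy at B3LYP-D3(BJ)/def2-SVP in the gas phase lowers the barrier, counted from the reactant at its lowest located minimum, by 1.2 kcal/mol.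

Free energy comes next on the board, with a 19.7 kcal/mol barrier in free energy (harmonic, 1 atm) above the reactant at its lowest located minimum at ωB97M-V/def2-TZVP//B3LYP-D3(BJ)/def2-SVP in the gas phase. Going from electronic energy to free energy (harmonic, 1 atm) at B3LYP-D3(BJ)/def2-SVP in the gas phase moves the barrier, counted from the reactant at its lowest located minimum, by 0.6 kcal/mol, which counts as about the same. Then the low modes get their own treatment, and we arrive at a 19.5 kcal/mol barrier in free energy (low modes after Grimme, 1 atm) above the reactant at its lowest located minimum at ωB97M-V/def2-TZVP//B3LYP-D3(BJ)/def2-SVP in the gas phase. The standard state is the last item, and here we note a 19.7 kcal/mol barrier in free energy (harmonic, 1 M) above the reactant at its lowest located minimum at ωB97M-V/def2-TZVP//B3LYP-D3(BJ)/def2-SVP in the gas phase for the harmonic treatment and a 19.5 kcal/mol barrier in free energy (low modes after Grimme, 1 M) above the reactant at its lowest located minimum at ωB97M-V/def2-TZVP//B3LYP-D3(BJ)/def2-SVP in the gas phase for the treatment of the low modes.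

That leaves the far side of the arrow. For the whole step from `C/N=C(\C)OC(=O)CC(C)C` to `CC(=O)N(C)C(=O)CC(C)C`, the calculation finds a -15.9 kcal/mol reaction energy in electronic energy between the separate, relaxed molecules of the two sides at ωB97M-V/def2-TZVP//B3LYP-D3(BJ)/def2-SVP in the gas phase. The blind forecast of -16.0 kcal/mol for the reaction energy in electronic energy between the separate, relaxed molecules of the two sides at ωB97M-V/def2-TZVP//B3LYP-D3(BJ)/def2-SVP in the gas phase was 0.1 kcal/mol too low, which counts as a hit.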